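Question: for the shift of the ethynyl group in `C#[C:3][CH:6](C=C)[C-:2]=[NH2+:7]>>C#[C:3]/[C:2]([NH2:7])=[CH:6]/C=C`, how high is the barrier, how long are the forming and breaking bonds at the transition state, and where on the path does that transition state lie?

The forecaster could see the two drawn structures, the labels on the reacting atoms and the bonds that change. It could see no energy, no geometry and no bond order. What the drawings show is this. In the reactant `C#[C:3][CH:6]([C-:2]=[NH2+:7])C=C` the carbon C6 carries four things: a hydrogen, a vinyl group, the ethynyl group through C3, and C2. C2 is drawn with a formal negative charge and a double bond to N7, which is drawn with a formal positive charge and two hydrogens. In the product `C#[C:3]/[C:2]([NH2:7])=[CH:6]/C=C` the ethynyl group stands on C2. The bond C2-C3 forms, and C6-C3 breaks. C2-N7 drops to a single bond, and C2-C6 rises to a double bond. No formal charge remains in the product, and its drawn double and triple bonds alternate with single bonds along the chain.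

From these structures the forecaster reasoned that C2 could be treated as a divalent carbon with an amino group beside it. It pictured C3 bridging C6 and C2 on the way across, bound in part to both. The forecaster thought that an ethynyl group should migrate readily in such a bridged arrangement. It argued that the amino group should make C2 a poorer receiver of the migrating group, so that the barrier would not vanish. The forecaster assumed that the vinyl group on C6 would help the new double bond along. The barrier was therefore expected to be that of an easy rearrangement. The forecaster judged that the conjugated product should lie well below the reactant in energy. It inferred that the transition state should then be early, that C6-C3 would be stretched only slightly there, and that C2-C3 would still be long.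

Now the calculation, beginning with the shape of the saddle point. C2, C3 and C6 form a three-membered ring there, and C2-N7 lies outside it. The optimised structure is a true saddle point with a single imaginary frequency of 444i cm-1, and the path runs in one stage. The forming bond comes out as C2-C3 measuring 1.60 Å at the transition state, against C2-C3 measuring 1.43 Å at the product end of the path. On this distance, the blind forecast of 2.00 Å for C2-C3 at the transition state is 0.40 Å longer than the calculated value. The breaking bond starts as C6-C3 measuring 1.47 Å at the reactant end of the path and is found as C6-C3 measuring 1.58 Å at the transition state. The forecast of 1.75 Å for C6-C3 is 0.17 Å longer than the calculated value.

The next matter is the energy, and a convention is needed for it: the level is ωB97M-V/def2-TZVP//B3LYP-D3(BJ)/def2-SVP in the gas phase and the energies are given in electronic energy, unless something else is named; a barrier is counted from the minimum at the reactant end of the path. The climb to the three-membered ring comes out as a barrier of 33.7 kcal/mol in electronic energy above the minimum at the reactant end of the path at ωB97M-V/def2-TZVP//B3LYP-D3(BJ)/def2-SVP in the gas phase. For the height of that climb, the blind forecast of 12.0 kcal/mol for the barrier in electronic energy above the minimum at the reactant end of the path at ωB97M-V/def2-TZVP//B3LYP-D3(BJ)/def2-SVP in the gas phase lies 21.7 kcal/mol under the calculated value. The whole step has a reaction energy of -38.9 kcal/mol in electronic energy between the minima at the two ends of the path at ωB97M-V/def2-TZVP//B3LYP-D3(BJ)/def2-SVP in the gas phase.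

What remains is how far the bonds have come at the saddle point. A word on the quantities used: the bond orders are of Wiberg's kind, in the IAO basis and the charges are IAO charges, at B3LYP-D3(BJ)/def2-SVP. The migrating carbon is bound to both neighbours, with a C2-C3 bond order of 0.73 at the transition state and a C6-C3 bond order of 0.74. The two bonds that only change their order show a C2-N7 bond order of 1.33 and a C2-C6 bond order of 1.12. Counted as progress, C2-C3 stands at 65% of its change in bond order, whereas C6-C3 stands at 28% of its change in bond order. In the imaginary mode, C2-C3 makes up 80% of the stretching of the two forming and breaking bonds in the imaginary mode. For the pair as a whole, on average the two forming and breaking bonds stand at 47% of their change in bond order at the transition state. As to the place of the saddle point on the path, the blind forecast that the transition state would be early does not hold: the transition state is central.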